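In the reaction `O=[C:2]=[C:8](Cl)Cl.CC(=O)[C:6]#[CH:1]>>CC(=O)[C:6]1=[CH:1][C:2](=O)[C:8]1(Cl)Cl`, how high is the barrier at each level of theory used, and what does each level do to it?

C8 carries two chlorine atoms and is doubly bonded to C2, which carries the oxygen. C6 carries the acetyl group, and C1, its partner in the triple bond, carries a hydrogen. Two bonds form, C8-C6 and C2-C1. C8-C2, drawn double, drops to a single bond, and C1-C6, drawn triple, drops to a double bond. The product therefore holds a four-membered ring of C6, C1, C2 and C8, with the oxygen still on C2, the chlorine atoms still on C8 and the acetyl group still on C6. The step drawn here, read from left to right, is a [2+2] cycloaddition of a ketene with an alkyne to a cyclobutenone.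

The saddle point and the minima on both sides were optimised at B3LYP-D3(BJ)/def2-SVP, and every other level named here is a single point on those geometries. Unless something else is named, an energy here is an electronic energy at B3LYP-D3(BJ)/def2-SVP in the gas phase and a barrier is counted from the separated molecules. Two questions are open. How far does the barrier differ from one level to another? What does the dispersion term do to it?

Taking the levels one at a time, going from B3LYP-D3(BJ)/def2-SVP to B3LYP/6-31G(d)//B3LYP-D3(BJ)/def2-SVP, in electronic energy in the gas phase, raises the barrier, counted from the separated molecules, by 5.1 kcal/mol. The dispersion term has a shift of its own: at B3LYP-D3(BJ)/def2-SVP, in electronic energy, the D3(BJ) dispersion term lowers the barrier, counted from the separated molecules, by 6.9 kcal/mol. Then come three levels that share one basis set, each with a functional of its own. For the first of these, going from B3LYP-D3(BJ)/def2-SVP to M06-2X/def2-TZVP//B3LYP-D3(BJ)/def2-SVP, in electronic energy in the gas phase, raises the barrier, counted from the separated molecules, by 7.4 kcal/mol. For the second, going from B3LYP-D3(BJ)/def2-SVP to PBE0-D3(BJ)/def2-TZVP//B3LYP-D3(BJ)/def2-SVP, in electronic energy in the gas phase, moves the barrier, counted from the separated molecules, by 0.4 kcal/mol: the two values count as about the same. And for the third, going from B3LYP-D3(BJ)/def2-SVP to ωB97X-D/def2-TZVP//B3LYP-D3(BJ)/def2-SVP, in electronic energy in the gas phase, raises the barrier, counted from the separated molecules, by 7.1 kcal/mol.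

With the shifts stated, the barriers themselves come next, level by level. On the geometries optimised at B3LYP-D3(BJ)/def2-SVP, the saddle point's and those of the minima on both sides, the barrier in electronic energy above the separated molecules in the gas phase comes to 12.2 kcal/mol at B3LYP-D3(BJ)/def2-SVP, 17.3 kcal/mol at B3LYP/6-31G(d), 19.1 kcal/mol at B3LYP/def2-SVP, 19.6 kcal/mol at M06-2X/def2-TZVP, 11.8 kcal/mol at PBE0-D3(BJ)/def2-TZVP and 19.3 kcal/mol at ωB97X-D/def2-TZVP.

Now the reaction energies, taken in the same order of levels, for the whole passage from the two open-chain molecules to the ring. The step as a whole comes out with a -59.2 kcal/mol reaction energy between the separate, relaxed molecules of the two sides, in electronic energy at B3LYP-D3(BJ)/def2-SVP in the gas phase. A single point on those minima brings a -53.4 kcal/mol reaction energy between the separate, relaxed molecules of the two sides, in electronic energy at B3LYP/6-31G(d)//B3LYP-D3(BJ)/def2-SVP in the gas phase. Another brings a -52.1 kcal/mol reaction energy between the separate, relaxed molecules of the two sides, in electronic energy at B3LYP/def2-SVP//B3LYP-D3(BJ)/def2-SVP in the gas phase. The remaining three levels give a -52.1 kcal/mol reaction energy between the separate, relaxed molecules of the two sides, in electronic energy at M06-2X/def2-TZVP//B3LYP-D3(BJ)/def2-SVP in the gas phase, a -60.5 kcal/mol reaction energy between the separate, relaxed molecules of the two sides, in electronic energy at PBE0-D3(BJ)/def2-TZVP//B3LYP-D3(BJ)/def2-SVP in the gas phase and a -55.4 kcal/mol reaction energy between the separate, relaxed molecules of the two sides, in electronic energy at ωB97X-D/def2-TZVP//B3LYP-D3(BJ)/def2-SVP in the gas phase.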